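How high is the barrier of the step `CC(N)[C:1](=[O:3])[CH:5](C)[OH:8]>>CC(N)[CH:1]([OH:3])[C:5](C)=[O:8]`, and by how much does that number differ from level to level?

C1 is a ketone carbon, double-bonded to O3. On one side it carries a carbon bearing a methyl group and an amino group; on the other side it is joined to C5. C5 bears a methyl group, the hydrogen H5 and the hydroxyl oxygen O8, which holds H8. Reading across the arrow, H5 moves from C5 to C1 and H8 moves from O8 to O3. C1-H5 and O3-H8 form, while C5-H5 and O8-H8 break. C5-O8 rises to a double bond and C1-O3 drops to a single bond. The carbonyl group now stands on C5 and the hydroxyl group on C1. At the saddle point the reacting atoms form a ring of six atoms: C1, H5, C5, O8, H8 and O3.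

The saddle point and the minima on both sides were optimised at B3LYP-D3(BJ)/def2-SVP, and every other level is a single point on those geometries. What does the dispersion term do to the barrier? What does a single point at ωB97M-V/def2-TZVP do to it? And what does each level give for the barrier itself? Barriers are counted from the minimum at the reactant end of the path; unless something else is named they are given in electronic energy, in the gas phase, at B3LYP-D3(BJ)/def2-SVP.

Start with the dispersion term: at B3LYP-D3(BJ)/def2-SVP, in electronic energy, the D3(BJ) dispersion term moves the barrier, counted from the minimum at the reactant end of the path, by 0.2 kcal/mol, which counts as about the same. The other single point brings another functional and another basis set: in electronic energy in the gas phase, the change from B3LYP-D3(BJ)/def2-SVP to ωB97M-V/def2-TZVP//B3LYP-D3(BJ)/def2-SVP raises the barrier, counted from the minimum at the reactant end of the path, by 2.5 kcal/mol. As for the barriers themselves, on the geometries optimised at B3LYP-D3(BJ)/def2-SVP, the saddle point's and those of the minima on both sides, the barrier in electronic energy above the minimum at the reactant end of the path in the gas phase comes to 38.8 kcal/mol at B3LYP-D3(BJ)/def2-SVP, 38.6 kcal/mol at B3LYP/def2-SVP and 41.4 kcal/mol at ωB97M-V/def2-TZVP.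

Now the reaction energies, in the same order of levels. Starting from the level of the geometries, the calculation finds a reaction energy of -1.6 kcal/mol in electronic energy between the minima at the two ends of the path at B3LYP-D3(BJ)/def2-SVP in the gas phase. The next single point yields a reaction energy of -1.5 kcal/mol in electronic energy between the minima at the two ends of the path at B3LYP/def2-SVP//B3LYP-D3(BJ)/def2-SVP in the gas phase. The remaining level gives a reaction energy of -1.4 kcal/mol in electronic energy between the minima at the two ends of the path at ωB97M-V/def2-TZVP//B3LYP-D3(BJ)/def2-SVP in the gas phase.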